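What the forecaster could see was the pair of drawn reactants, the pair of drawn products, and the four bonds that change between them. What it could not see was any length, bond order or energy from the calculation. The reactants are `[H]/N=[C:3](/C)[O:6]C` and `C=[CH:1]N`; the products are `C=[C:1](N)[O:6]C` and `[H]/N=[CH:3]/C`. In the first reactant C3 carries a methyl group, an imine nitrogen and the methoxy oxygen O6. In the second, C1 is an alkene carbon that bears an amino group and the hydrogen H1. Between the two sides C3-H1 forms and O6-C1 forms, while C1-H1 breaks and C3-O6 breaks. The four reacting atoms make up a ring of four atoms at the transition state.

The forecaster reasoned that an exchange of two groups between two carbons within so small a ring would be intrinsically costly. It reasoned that the hydrogen would have to be shared between C1 and C3 in a bent arrangement, and that the lone pairs of O6 would be poorly aligned with C1. The amino group on C1 was thought to help that carbon accept the oxygen, and the imine nitrogen was thought to make C3 a reasonable acceptor of the hydrogen. In the forecaster's view these aids would not compensate the cost of the ring, so a very high barrier was expected. The forecaster argued that the conjugation given up at C3 should be roughly recovered at C1, which would then carry both the amino and the methoxy group. With the two sides thus expected to be nearly balanced in energy, the forecaster concluded that the transition state should be central. It expected the forming C3-H1 bond to be appreciably stretched beyond a normal length there, and it expected the breaking C3-O6 bond to be clearly elongated.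

Bond orders (Wiberg, IAO basis) and IAO charges are ours, at B3LYP-D3(BJ)/def2-SVP on the geometries of the RGD1 data set. The saddle point and the energies are that set's own: electronic energies at B3LYP-D3/TZVP in the gas phase, each side as the set optimised it, each molecule on its own. The set assigned the saddle point to this reaction with a trained classifier, and it reports no path followed from it at a DFT level.

The geometry of the ring comes before the energies. For the hydrogen, the optimised saddle point has C3-H1 measuring 1.25 Å at the transition state and C1-H1 measuring 1.36 Å. On the forming bond to hydrogen, the forecast of 1.38 Å for C3-H1 is 0.13 Å longer than the calculated value and counts as a hit. The oxygen sits between its two carbons, with C3-O6 measuring 2.09 Å and O6-C1 measuring 2.08 Å. The forecast of 1.95 Å for C3-O6 is 0.14 Å shorter than the calculated value and counts as a hit.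

Lengths alone do not say what share of its change each bond has made, and the bond orders address that question. On the hydrogen side, C3-H1 stands at 57% of its change in bond order, and C1-H1 stands at 60% of its change in bond order. On the oxygen side, C3-O6 stands at 74% of its change in bond order, and O6-C1 stands at 26% of its change in bond order. Within the oxygen transfer, C3-O6 is further along than O6-C1 at the transition state. Over the whole ring, the four forming and breaking bonds have made 54% of their change in bond order on average at the transition state, and the analysis assigns a synchronicity of 0.82 at the transition state. As to where the saddle point stands between the two sides, the blind forecast that the transition state would be central holds: the transition state is central.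

The energies remain. The balance between the two sides comes out as a reaction energy of 9.3 kcal/mol. At this level, with each molecule on its own, the reaction is more uphill than the near balance the forecaster expected. For the back reaction the data set has a 78.5 kcal/mol reverse barrier above the separate products. In the forward direction the calculation gives a barrier above the separate reactants that comes to 87.9 kcal/mol. Regarding this last quantity, the blind forecast of 58.0 kcal/mol for the barrier lies 29.9 kcal/mol under the calculated value. A second calculation, at the more reliable ωB97M-V/def2-TZVP//B3LYP-D3(BJ)/def2-SVP and with each molecule at its lowest located minimum, gives this step a forward barrier of 98.4 kcal/mol.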